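In `C[CH:3]=[N+:5]=[N-:2].CCO[C:6]#[CH:1]>>CCO[C:6]1=[CH:1][N:2]=[N:5][C@@H:3]1C` two bonds have to be made, C3-C6 and N2-C1, and no bond of the drawing breaks. Two further changes stand in the drawing. C3-N5 drops to a single bond. C6-C1 is a triple bond on the left and a double bond on the right.

As drawn, from left to right, this step is a 1,3-dipolar cycloaddition of a diazo compound to an alkyne.

What do the new bonds tie together? Reading round the product, C3 is joined to C6, C6 to C1, C1 to N2, N2 to N5 and N5 to C3, so the product holds a five-membered ring. The ethoxy group stays on C6 and the methyl group on C3. N5 carries a formal plus charge and N2 a formal minus charge in the diazo compound, and the drawn product has neither.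

What shape does the path pass through? At the saddle point, the reacting atoms form a ring of five atoms.

On which structures do the energies rest? The saddle point and the minima on both sides were optimised at B3LYP-D3(BJ)/def2-SVP, and every other level named here is a single point on those geometries. Three questions are open: how high is the barrier at each level, how large is the reaction energy, and how far do the numbers differ from level to level?

The geometry's own level comes first. Energies are given in electronic energy at B3LYP-D3(BJ)/def2-SVP in the gas phase and a barrier is counted from the separated molecules, unless something else is named. For this step the calculation finds a barrier of 9.6 kcal/mol above the separated molecules, in electronic energy at B3LYP-D3(BJ)/def2-SVP in the gas phase. The whole step comes with a reaction energy of -65.4 kcal/mol between the separate, relaxed molecules of the two sides, in electronic energy at B3LYP-D3(BJ)/def2-SVP in the gas phase.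

What stands at B3LYP/6-31G(d)? These single points give a barrier of 14.0 kcal/mol above the separated molecules, in electronic energy at B3LYP/6-31G(d)//B3LYP-D3(BJ)/def2-SVP in the gas phase. In electronic energy in the gas phase, the change from B3LYP-D3(BJ)/def2-SVP to B3LYP/6-31G(d)//B3LYP-D3(BJ)/def2-SVP raises the barrier, counted from the separated molecules, by 4.4 kcal/mol. For the whole step they give a reaction energy of -64.5 kcal/mol between the separate, relaxed molecules of the two sides, in electronic energy at B3LYP/6-31G(d)//B3LYP-D3(BJ)/def2-SVP in the gas phase.

The remaining question concerns ωB97X-D/def2-TZVP. What barrier and what reaction energy stand there? The single points yield a barrier of 14.9 kcal/mol above the separated molecules, in electronic energy at ωB97X-D/def2-TZVP//B3LYP-D3(BJ)/def2-SVP in the gas phase, and for the whole step a reaction energy of -66.8 kcal/mol between the separate, relaxed molecules of the two sides, in electronic energy at ωB97X-D/def2-TZVP//B3LYP-D3(BJ)/def2-SVP in the gas phase. In electronic energy in the gas phase, the change from B3LYP-D3(BJ)/def2-SVP to ωB97X-D/def2-TZVP//B3LYP-D3(BJ)/def2-SVP raises the barrier, counted from the separated molecules, by 5.3 kcal/mol.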